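The first thought on seeing the structures goes to the two-nitrogen bridge in `O=[N+]([O-])[C@H]1[C@H](C(F)(F)F)[C@H:1]2[N:3]=[N:5][C@@H:8]1[CH:7]=[N:2]2>>O=[N+]([O-])[C@H]1[C@H](C(F)(F)F)[CH:1]=[N:2][CH:7]=[CH:8]1.[N:5]#[N:3]`. As drawn, from left to right, this step is a retro-Diels-Alder loss of dinitrogen from the bridged adduct of an azine and an alkene or allene. The bridge N3-N5 spans the ring atoms C1 and C8, and C8-N5 and N3-C1 are the two bonds that break. Another bridge runs from C8 through C7 and N2 to C1. The remaining bridge links the carbon bearing the nitro group, next to C8, with the carbon bearing the trifluoromethyl group, next to C1. Once the nitrogen pair has left, a six-membered ring remains, with a double bond between C1 and N2 and another between C7 and C8.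

The forecaster reasoned that this loss of dinitrogen would be strongly downhill, because the triple bond of the leaving fragment and the conjugation gained in the ring should more than pay for the two sigma bonds lost. From that the forecaster inferred an early transition state. Both bonds should be only modestly stretched there. The forecaster argued that the lone pair of N2 should stabilise developing electron deficiency at C1 as N3-C1 lengthened. It expected N3-C1 to end up somewhat longer than C8-N5, with both distances typical of partially broken carbon-nitrogen bonds. The forecaster assumed that dinitrogen loss from a bicyclic azo adduct with a neighbouring unsaturation would be facile. It reasoned that the nitro and trifluoromethyl groups should lower the barrier a little further.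

The energetics of the step come in here. Unless something else is named, barriers are counted from the reactant at its lowest located minimum and given in electronic energy, in the gas phase, at ωB97M-V/def2-TZVP//B3LYP-D3(BJ)/def2-SVP. For the overall change the calculation gives a -36.2 kcal/mol reaction energy at ωB97M-V/def2-TZVP//B3LYP-D3(BJ)/def2-SVP in the gas phase, in electronic energy, between the separate, relaxed molecules of the two sides. The climb to the saddle point comes out as a 9.1 kcal/mol barrier at ωB97M-V/def2-TZVP//B3LYP-D3(BJ)/def2-SVP in the gas phase, in electronic energy, above the reactant at its lowest located minimum. The blind forecast of 14.0 kcal/mol for the barrier in electronic energy above the reactant at its lowest located minimum at ωB97M-V/def2-TZVP//B3LYP-D3(BJ)/def2-SVP in the gas phase turned out 4.9 kcal/mol too high.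

The saddle point itself has a single imaginary frequency of 491i cm-1, and the path runs in one stage. Take C8-N5: the optimised structures run from a C8-N5 distance of 1.52 Å at the reactant end of the path to a C8-N5 distance of 1.85 Å at the transition state. The forecast of 2.05 Å for C8-N5 turned out 0.20 Å too long. Then N3-C1: here the path runs from an N3-C1 distance of 1.52 Å at the reactant end of the path to an N3-C1 distance of 1.77 Å at the transition state. The forecast of 2.15 Å for N3-C1 turned out 0.38 Å too long. Set side by side, C8-N5 at the transition state, 1.85 Å, is longer than N3-C1, 1.77 Å.

Bonding comes next. Bond orders are Wiberg bond orders in the IAO basis and charges are IAO charges, at B3LYP-D3(BJ)/def2-SVP. The two breaking bonds stand at a C8-N5 bond order of 0.57 at the transition state and an N3-C1 bond order of 0.61. In the ring the same structure carries a C1-N2 bond order of 1.26, a C8-C7 bond order of 1.24 and an N2-C7 bond order of 1.60. The departing nitrogen pair has an N5-N3 bond order of 2.33. Expressed as progress, C8-N5 has covered 39% of the way to its product bond order, and N3-C1 has covered 33% of the way to its product bond order. The two breaking bonds have made 36% of their change in bond order on average, with a synchronicity of 0.93 at the transition state. In the motion across the saddle point, of the stretching of the two breaking bonds in the imaginary mode, C8-N5 makes up 57%. The blind forecast that the transition state would be early holds: the saddle point is early.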